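What number is "the barrier" of the step `CC(C)C[C@@H:4]1[CH:7]=[CH:6][O:8]1>>CC(C)C/[CH:4]=[CH:7]/[CH:6]=[O:8]`, and which other numbers belong to the same saddle point?

C4 bears an isobutyl group and one hydrogen, and it is bonded to O8 and C7. C7 and C6 each carry one hydrogen and are joined by the double bond of the reactant. O8 is bonded to C6 and C4. The reactant is a four-membered ring of three carbons and one oxygen. The product is an open chain, with the isobutyl group still on C4.

The step drawn here, read from left to right, is a four-electron ring opening of a 2H-oxete.

Reading the two sides against each other, O8-C4 breaks. O8-C6 rises to a double bond, C7-C4 rises to a double bond, and C6-C7 drops to a single bond. How high is the saddle point between these two structures? How does that height move from one kind of energy to the next? And where does the step end?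

Barriers are counted from the reactant at its lowest located minimum; unless something else is named they are given in electronic energy, in the gas phase, at ωB97M-V/def2-TZVP//B3LYP-D3(BJ)/def2-SVP. The ring opening faces a 24.8 kcal/mol barrier in electronic energy above the reactant at its lowest located minimum at ωB97M-V/def2-TZVP//B3LYP-D3(BJ)/def2-SVP in the gas phase.

The next term is the zero-point energy. With that term included, the step faces a 22.9 kcal/mol barrier in electronic energy with zero-point energy above the reactant at its lowest located minimum at ωB97M-V/def2-TZVP//B3LYP-D3(BJ)/def2-SVP in the gas phase. As a shift, going from electronic energy to electronic energy with zero-point energy at B3LYP-D3(BJ)/def2-SVP in the gas phase lowers the barrier, counted from the reactant at its lowest located minimum, by 1.9 kcal/mol.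

The step then faces a 23.0 kcal/mol barrier in enthalpy above the reactant at its lowest located minimum at ωB97M-V/def2-TZVP//B3LYP-D3(BJ)/def2-SVP in the gas phase. Expressed as a correction, going from electronic energy to enthalpy at B3LYP-D3(BJ)/def2-SVP in the gas phase lowers the barrier, counted from the reactant at its lowest located minimum, by 1.8 kcal/mol.

Free energy is the following kind, first with all modes treated as harmonic. The ring opening has a 22.4 kcal/mol barrier in free energy (harmonic, 1 atm) above the reactant at its lowest located minimum at ωB97M-V/def2-TZVP//B3LYP-D3(BJ)/def2-SVP in the gas phase. Put as a shift, going from electronic energy to free energy (harmonic, 1 atm) at B3LYP-D3(BJ)/def2-SVP in the gas phase lowers the barrier, counted from the reactant at its lowest located minimum, by 2.4 kcal/mol.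

The treatment of the low modes is the next thing to vary. Treated after Grimme, they give the step a 22.6 kcal/mol barrier in free energy (low modes after Grimme, 1 atm) above the reactant at its lowest located minimum at ωB97M-V/def2-TZVP//B3LYP-D3(BJ)/def2-SVP in the gas phase. In the form of a shift, going from electronic energy to free energy (low modes after Grimme, 1 atm) at B3LYP-D3(BJ)/def2-SVP in the gas phase lowers the barrier, counted from the reactant at its lowest located minimum, by 2.2 kcal/mol.

The standard state is the reference concentration of a dissolved species, or the reference pressure of a gas, to which a free energy is tied. The free energies so far are tied to a pressure. Tied to a concentration, the harmonic treatment gives a 22.4 kcal/mol barrier in free energy (harmonic, 1 M) above the reactant at its lowest located minimum at ωB97M-V/def2-TZVP//B3LYP-D3(BJ)/def2-SVP in the gas phase. The same change of reference, with the low modes after Grimme, gives a 22.6 kcal/mol barrier in free energy (low modes after Grimme, 1 M) above the reactant at its lowest located minimum at ωB97M-V/def2-TZVP//B3LYP-D3(BJ)/def2-SVP in the gas phase.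

That leaves the end of the step. The ring opening has a -24.4 kcal/mol reaction energy in electronic energy between the minima at the two ends of the path at ωB97M-V/def2-TZVP//B3LYP-D3(BJ)/def2-SVP in the gas phase. It also has a -28.5 kcal/mol reaction energy in electronic energy between the minima at the two ends of the path at B3LYP-D3(BJ)/def2-SVP in the gas phase.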